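`N[CH:4]1[C:7](=O)[O:8][CH2:3]1`

What comes out when this four-membered cyclic ester falls apart, and how high is the barrier?

Start from the drawing, where an amino group sits on C4 and a carbonyl oxygen on C7: `N[CH:4]1[C:7](=O)[O:8][CH2:3]1>>N[CH:4]=[CH2:3].O=[C:7]=[O:8]`. The steps of one class all share one pattern of changing bonds between the same elements; in this step a carbon-carbon bond breaks, a carbon-oxygen bond breaks, a carbon-carbon single bond becomes a double bond and a carbon-oxygen single bond becomes a double bond; the members are steps that start from one molecule, taken from two public data sets and computed anew. In the steps of one class the same bonds change and the same ones share an atom; the members have at most 9 non-hydrogen atoms.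

The reactant, `N[CH:4]1[C:7](=O)[O:8][CH2:3]1`, has one ring of four atoms, and the ester group is part of that ring. Going round it, C4 is bonded to the carbonyl carbon C7, C7 to the ring oxygen O8, O8 to the methylene carbon C3, and C3 back to C4, which also carries one hydrogen. The ring comes apart at two opposite bonds: C4-C7 breaks and C3-O8 breaks. At the saddle point, the reacting atoms C3, C4, C7 and O8 form a ring of four atoms. Two molecules come out. C4-C3 rises to a double bond in aminoethene, `N[CH:4]=[CH2:3]`, where C3 is now a methylene end. C7-O8 rises to a double bond in carbon dioxide, `O=[C:7]=[O:8]`, where C7 now bears two doubly bonded oxygens.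

Gas phase, electronic energies, barriers from the minimum at the reactant end of the path; the geometries come from B3LYP-D3(BJ)/def2-SVP. This step's barrier reads 41.1 kcal/mol at B3LYP-D3(BJ)/def2-SVP and 45.4 kcal/mol at ωB97M-V/def2-TZVP, a move by +4.3 kcal/mol. For that change the class's median is +3.8 kcal/mol over 99 steps computed alike; eight of ten lie between +1.7 kcal/mol and +5.4 kcal/mol; this step lies inside that span. A next step of this class computed alike: its barrier at B3LYP-D3(BJ)/def2-SVP plus the class's median, give or take 2.1 kcal/mol, is what to expect at ωB97M-V/def2-TZVP: it held in eight of ten or more of these steps. For this step the sum of 41.1 kcal/mol and the median is 44.9 kcal/mol; the barrier at ωB97M-V/def2-TZVP is 45.4 kcal/mol, 0.5 kcal/mol away, within the allowance; without the median the distance is 4.3 kcal/mol. This step is one of the 99 steps counted.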